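The question asks how high the barrier is for the step that joins `C[CH:7]=[C:4]=O` and `CC(C)OC[CH:1]=[O:9]` into `CC(C)OC[C@@H]1OC(=O)[C@H]1C`, and what its transition state looks like. The forecaster could see the structures, the bonds that change, the level and the medium; it could see no number of the calculation.

The drawn product holds a four-membered ring. Partner A is `C[CH:7]=[C:4]=O`, which bears C4 and C7, and partner B is `CC(C)OC[CH:1]=[O:9]`, which bears C1 and O9. C7-C1 and C4-O9 form, while C7-C4 drops to a single bond and C1-O9 drops to a single bond. C7 carries a methyl group and C1 carries an isopropoxymethyl group.

The forecaster reasoned that C4 should be strongly electrophilic and that a lone pair of O9 should be the natural nucleophile. It expected C4-O9 to be the more developed of the two new bonds and C7-C1 to trail it. The forecaster thought that the methyl group would help the carbon-carbon closure a little. It judged that the isopropoxymethyl group would be neither strongly activating nor deactivating. The forecaster argued that charge separation would be poorly stabilised with no catalyst and no solvent, and it reasoned that bringing two molecules together would add a free-energy cost. From these costs the forecaster inferred its figure for the barrier. The forecaster then assigned a length to each new bond. It concluded that the transition state would be central because one new bond would be developed and the other would still be long.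

Now the calculation, beginning with the shape of the path. The path runs in one stage.

How far apart do the reacting atoms stand? The new carbon-carbon bond ends with a C7-C1 distance of 1.54 Å at the product end of the path. The optimised structure of the transition state has a C7-C1 distance of 2.40 Å at the transition state, and the forecast of 2.25 Å for C7-C1 is 0.15 Å shorter than the calculated value and counts as a hit. The carbon-oxygen closure comes to a C4-O9 distance of 1.37 Å at the product end of the path. The transition state carries a C4-O9 distance of 1.71 Å at the transition state, and the forecast of 1.85 Å for C4-O9 is 0.14 Å longer than the calculated value and counts as a hit.

Distances are one measure of the bonding, and electron counts give another. Bond orders are Wiberg bond orders in the IAO basis and charges are IAO charges, at B3LYP-D3(BJ)/def2-SVP. How much bonding is present at the transition state? The two new bonds appear with C7-C1 with a bond order of 0.30 at the transition state and C4-O9 with a bond order of 0.50. The other two changing bonds appear with C7-C4 with a bond order of 1.37 and C1-O9 with a bond order of 1.42. Set against the whole path, C7-C1 stands at 31% of its change in bond order, and C4-O9 stands at 48% of its change in bond order. The two forming bonds have made 39% of their change in bond order on average. The blind forecast that the transition state would be central does not hold: this is an early transition state.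

What do the frontier orbitals of the two molecules look like? Partner A has the HOMO of partner A at -6.2 eV at B3LYP-D3(BJ)/def2-SVP and the LUMO of partner A at -1.0 eV at B3LYP-D3(BJ)/def2-SVP. Partner B has the HOMO of partner B at -6.8 eV at B3LYP-D3(BJ)/def2-SVP and the LUMO of partner B at -1.0 eV at B3LYP-D3(BJ)/def2-SVP. Pairing each filled orbital with the empty orbital opposite it, the gap from the HOMO of partner B to the LUMO of partner A at B3LYP-D3(BJ)/def2-SVP, 5.8 eV, is larger than the gap from the HOMO of partner A to the LUMO of partner B at B3LYP-D3(BJ)/def2-SVP, 5.2 eV.

Energies enter next, and barriers are counted from the separated molecules; unless something else is named they are given in free energy (harmonic, 1 M), in the gas phase, at ωB97M-V/def2-TZVP//B3LYP-D3(BJ)/def2-SVP. What does it cost to bring each partner into its shape at the transition state? Here the electronic distortion energy of partner A at B3LYP-D3(BJ)/def2-SVP in the gas phase, 21.9 kcal/mol, is larger than that of partner B, 5.6 kcal/mol. Beside these two costs stands an electronic interaction energy of -10.0 kcal/mol between the two distorted partners at the transition state at B3LYP-D3(BJ)/def2-SVP in the gas phase. The barrier on the electronic surface comes out as a 17.6 kcal/mol barrier in electronic energy above the separated molecules at B3LYP-D3(BJ)/def2-SVP in the gas phase. Across the whole step, the calculation has a reaction energy of -20.6 kcal/mol in free energy (harmonic, 1 M) between the separate, relaxed molecules of the two sides at ωB97M-V/def2-TZVP//B3LYP-D3(BJ)/def2-SVP in the gas phase.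

How high is the barrier that the question asks for? The climb in free energy comes to a 33.3 kcal/mol barrier in free energy (harmonic, 1 M) above the separated molecules at ωB97M-V/def2-TZVP//B3LYP-D3(BJ)/def2-SVP in the gas phase, and the blind forecast of 33.0 kcal/mol for the barrier in free energy (harmonic, 1 M) above the separated molecules at ωB97M-V/def2-TZVP//B3LYP-D3(BJ)/def2-SVP in the gas phase lies 0.3 kcal/mol under the calculated value and counts as a hit.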